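Start at the reactant end of the path, where the six-membered ring is whole. The step as drawn is `CC(=O)c1ccc([C:5]2=[CH:2][CH:7]=[CH:9][CH2:8][S:3]2)cc1>>CC(=O)c1ccc([C:5](/[CH:2]=[CH:7]\[CH:9]=[CH2:8])=[S:3])cc1`. The step drawn here, read from left to right, is a six-electron ring opening of a 2H-thiopyran, in which the bond from sulfur to the saturated ring carbon breaks, to an open-chain thiocarbonyl compound with a cis middle double bond.

The ring of the reactant holds six atoms: S3, C5, C2, C7, C9 and C8. Sulfur is its one heteroatom, bonded to C5 and to C8. C8 is the saturated ring carbon, a methylene group. C5 is an alkene carbon that carries a benzene ring, and that benzene ring bears an acetyl group para to C5. The benzene ring and the acetyl group are drawn alike on both sides of the arrow.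

Setting the two drawings side by side gives the changes in the skeleton. S3-C8 breaks, and that is the one bond lost; none forms. S3-C5 rises to a double bond, the thiocarbonyl group of the open chain. C8-C9 rises to a double bond, with C8 as the methylene end of the chain. C7-C2 rises to a double bond. C9-C7 drops to a single bond, and C2-C5 drops to a single bond. The drawings leave open how high the path climbs and where along it the transition state stands.

For the numbers, read every energy as electronic energy at B3LYP-D3(BJ)/def2-SVP in the gas phase unless the sentence names something else, and every barrier as measured from the minimum at the reactant end of the path. Throughout, by bond order is meant the Wiberg bond order in the IAO basis, by charge the IAO charge. Along the path the bonds change in one stage.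

The bond to read along the path is S3-C8, which joins sulfur to the saturated carbon. In the calculation, 4% of the way along the stretch of the path in which the bonds change the electronic energy at B3LYP-D3(BJ)/def2-SVP in the gas phase lies 8.4 kcal/mol above the minimum at the reactant end of the path; S3-C8 measures 1.97 Å (bond order 0.93). At what point of the stretch does this bond reach the midpoint of its change? S3-C8 reaches half of its change at 52% of the stretch of the path in which the bonds change.

Where does the transition state lie? The transition state comes at 70% of that stretch. In the calculation it carries a barrier in electronic energy above the minimum at the reactant end of the path at B3LYP-D3(BJ)/def2-SVP in the gas phase that comes to 26.9 kcal/mol, and beside that stands a barrier in electronic energy above the minimum at the reactant end of the path at ωB97M-V/def2-TZVP//B3LYP-D3(BJ)/def2-SVP in the gas phase that comes to 33.9 kcal/mol. How long is S3-C8 at the transition state, and what is its bond order there? 70% of the way along the stretch of the path in which the bonds change the electronic energy at B3LYP-D3(BJ)/def2-SVP in the gas phase lies 26.9 kcal/mol above the minimum at the reactant end of the path; S3-C8 measures 2.62 Å (bond order 0.30). How does that bond stand in its change at the transition state? At the transition state the breaking bond stands at 75% of its change in bond order; under 40% counts as early and over 60% as late, so it is late; the per cent of the stretch measures something else, the place on the way.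

On the product side of the transition state, S3-C8 is again the bond to read. 97% of the way along the stretch of the path in which the bonds change the electronic energy at B3LYP-D3(BJ)/def2-SVP in the gas phase lies 25.4 kcal/mol above the minimum at the reactant end of the path; S3-C8 measures 2.86 Å (bond order 0.12). From the point at 97% of that stretch the energy has 3.7 kcal/mol yet to fall to the minimum at the product end of the path. The computed step has a reaction energy in electronic energy between the minima at the two ends of the path at B3LYP-D3(BJ)/def2-SVP in the gas phase that comes to 21.7 kcal/mol.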